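In the reaction as drawn, `COC[C:2](=[CH2:1])[CH2:4][B-:6](F)(F)[N+:7](C)=[CH2:9]>>COC[C:2]([CH2:1][CH2:9][N:7](C)[B:6](F)F)=[CH2:4]`, a methoxymethyl group sits on C2, the central carbon of an allyl unit: its methylene end C4 is bonded to boron, and its other methylene end C1 is doubly bonded to C2. Boron B6 carries two fluorines and the nitrogen N7, and it has a formal negative charge. N7 carries a methyl group and a formal positive charge, and its double bond runs to the methylene carbon C9. As drawn, from left to right, this step is a transfer of the allyl group from boron to the imine carbon within the adduct of an allylborane with an imine, over a ring of six, giving an aminoborane. The carbon-carbon bond C1-C9 forms between the allyl end and the imine carbon, and C4-B6 breaks. C1-C2 drops to a single bond, C2-C4 rises to a double bond, and N7-C9 drops to a single bond. At the saddle point the reacting atoms form a ring of six atoms, boat in shape. In the product, C1 and C9 link C2 to N7, C4 is a terminal methylene, B6 has three neighbours, and neither B6 nor N7 bears a formal charge. Counted from the reactant at its lowest located minimum: electronic energies, gas phase, geometries from B3LYP-D3(BJ)/def2-SVP throughout. Between B3LYP-D3(BJ)/def2-SVP and ωB97M-V/def2-TZVP this step's barrier moves by +4.2 kcal/mol: from 13.1 kcal/mol to 17.3 kcal/mol. In its class 192 steps are computed alike, median move +3.8 kcal/mol; the middle eight tenths reach from +2.8 kcal/mol to +4.7 kcal/mol: this step lies inside that span. To estimate the barrier at ωB97M-V/def2-TZVP of a next step computed alike, take its barrier at B3LYP-D3(BJ)/def2-SVP, add the median of the class and keep 1.0 kcal/mol as allowance; eight of ten or more of the counted steps lay inside. If nothing is added, this step's barrier at B3LYP-D3(BJ)/def2-SVP is 4.2 kcal/mol off the one at ωB97M-V/def2-TZVP; the class's median added gives a sum of 16.9 kcal/mol, 0.4 kcal/mol away: within the allowance. This step is itself among the 192 steps counted.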